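I begin with what is drawn in `[CH2:5]=[CH:4][C@H:7]([O:9][C:3](=[NH:2])C(Cl)(Cl)Cl)c1ccccc1`. C3 carries the trichloromethyl group. C3 also has a double bond to N2 and a single bond to O9. O9 is bonded to C7. C7 carries a phenyl group and a hydrogen, and it is joined to C4. C4 has a double bond to the terminal carbon C5. So the chain runs N2, C3, O9, C7, C4, C5. I note the two ends of that chain, N2 and C5.

Now the product, `[O:9]=[C:3]([NH:2][CH2:5]/[CH:4]=[CH:7]\c1ccccc1)C(Cl)(Cl)Cl`. N2 is bonded to C5 there. C3 has a double bond to O9, and the phenyl group stands on a double bond between C7 and C4. I commit to the bond list. N2-C5 forms. O9-C7 breaks. C3-O9 rises to a double bond. C4-C7 rises to a double bond. N2-C3 drops to a single bond. C4-C5 drops to a single bond. One bond forms, one breaks, and four change order. In the calculation the six reacting atoms make a ring in the shape of a chair at the transition state.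

What would one expect from these structures alone? The forecaster reasoned that the phenyl on C7 would stabilise positive charge at C7 during the stretch of the carbon-oxygen bond. It argued that conjugation with the new C4-C7 double bond should develop at the transition state. The forecaster thought that the change from imidate to amide should lower the barrier too. The forecaster expected O9-C7 to break earlier than N2-C5 would form. It pictured partial positive charge on C7 at the transition state. The forecaster concluded that the transition state should be central. It assumed one transition state with no intermediate, so the path should run in one stage.

Now I go to the calculation and take the path from the reactant end. Barriers are counted from the minimum at the reactant end of the path; unless something else is named they are given in electronic energy, in the gas phase, at B3LYP-D3(BJ)/def2-SVP. By bond order is meant the Wiberg bond order in the IAO basis, by charge the IAO charge. Two bonds carry my attention: N2-C5 and O9-C7. I pick a point at the start of the stretch and read both there. At 2% of the stretch of the path in which the bonds change the electronic energy at B3LYP-D3(BJ)/def2-SVP in the gas phase is 16.5 kcal/mol above the minimum at the reactant end of the path, with N2-C5 at 2.66 Å (bond order 0.03), O9-C7 at 1.54 Å (0.80).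

Next I ask where the top of the path lies. The transition state comes at 41% of the stretch of the path in which the bonds change. On position, the blind forecast that the transition state would be central holds: judged by how far the bond changes have come, the transition state is central. And its height? The calculation gives a barrier in electronic energy above the minimum at the reactant end of the path at B3LYP-D3(BJ)/def2-SVP in the gas phase that comes to 26.6 kcal/mol. Beside it stands a barrier in electronic energy above the minimum at the reactant end of the path at ωB97M-V/def2-TZVP//B3LYP-D3(BJ)/def2-SVP in the gas phase that comes to 34.5 kcal/mol. The blind forecast of 26.0 kcal/mol for the barrier in electronic energy above the minimum at the reactant end of the path at B3LYP-D3(BJ)/def2-SVP in the gas phase was 0.6 kcal/mol too low, which counts as a hit.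

Now for the two bonds at that saddle point. Do they change together or one after the other? At the transition state, N2-C5 is less advanced than O9-C7. Over the whole stretch I take the midpoint of each change. O9-C7 is half changed at 32% of the stretch of the path in which the bonds change, and N2-C5 is half changed at 63% of that stretch. Concerning the sequence, the blind forecast that O9-C7 would change before N2-C5 along the path holds: along the path O9-C7 changes before N2-C5. The forecast that the path would run in one stage holds: along the path the bonds change in one stage.

One stop remains, at the product end of the stretch, with the same two bonds in view. At 96% of the stretch of the path in which the bonds change the electronic energy at B3LYP-D3(BJ)/def2-SVP in the gas phase is 0.2 kcal/mol below the minimum at the reactant end of the path, with N2-C5 at 1.58 Å (bond order 0.89), O9-C7 at 2.47 Å (0.02).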